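Which bonds have to be made and broken in `C[N+:6](=[CH2:9])[C-:4](C(F)(F)F)[C:3](C1CC1)=[O:5]>>C[N:6]1[CH2:9][O:5][C:3](C2CC2)=[C:4]1C(F)(F)F`, and what can I say about its barrier?

As drawn, from left to right, this step is a ring closure of an acyl azomethine ylide to a 4-oxazoline.

Start with the bonds, by their labels. C9-O5 is the one new bond: O5, the carbonyl oxygen on C3, closes onto C9, the methylene end of the double bond to N6. In the drawing, no bond breaks outright. N6-C9 drops to a single bond, C3-O5 drops to a single bond, and C4-C3 rises to a double bond. In the reactant, N6 bears the formal positive charge and C4 the formal negative charge; the product carries neither charge. Now look at what sits on these atoms. N6 carries a methyl group beside its bonds to C9 and C4. C4 carries a trifluoromethyl group, C3 carries a cyclopropyl group, and C9 carries two hydrogens. The product's five-membered ring holds N6, C9, O5, C3 and C4, in that order.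

Every barrier is taken from the reactant at its lowest located minimum; no structure was relaxed in a solvent model: each such model acts on the gas-phase geometries as they are; the level is B3LYP-D3(BJ)/def2-SVP throughout, and the kind of energy is electronic. In a conductor-like polarizable continuum model of acetonitrile this step's barrier is 4.8 kcal/mol; in the SMD (solvation model based on density) continuum model of acetonitrile it is 4.1 kcal/mol; the shift with the change of model is -0.7 kcal/mol. Among the steps counted for the class, 43 in all, the shift of the barrier has -0.5 kcal/mol as its median and -0.7 kcal/mol to -0.4 kcal/mol as the span of eight in ten; this step belongs to those counted and lies at the lower edge of that span. With a further step of the class in view, the barrier in the SMD model of acetonitrile is estimated as the one in the conductor-like model of acetonitrile less 0.5 kcal/mol, in most cases within 0.2 kcal/mol, the farthest that the span runs from its median; the margin takes up the spread of the shift: how near a continuum model comes to a real solvent is another matter. This step's barrier by the rule is 4.8 kcal/mol less 0.5 kcal/mol, which is 4.3 kcal/mol, while the SMD model of acetonitrile gives 4.1 kcal/mol, and that leaves 0.2 kcal/mol, inside the margin; had nothing been taken off, 0.7 kcal/mol would lie between the two.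

How often such an estimate holds was counted on some computed cases of the class; for further cases it may hold less often.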